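A: On seeing `OC[C:7]([CH2:4][CH2:9][CH:3]=[CH2:2])=[CH2:8]` beside `OC[C:7](=[CH2:4])[CH2:8][CH2:2][CH:3]=[CH2:9]`, the forecaster thought of a sigmatropic shift across a chain with an alkene at either end.

B: Which atoms take part?

A: C8, C7, C4, C9, C3 and C2. As drawn, C9-C4 breaks and C2-C8 forms. C3-C9 rises to a double bond, and C4-C7 rises to a double bond. C2-C3 drops to a single bond, and C7-C8 drops to a single bond.

B: And the two sides are the same compound, `C=CCCC(=C)CO`, with only the labels moved round.

A: Yes. The forecaster reasoned that a step between identical molecules would have no driving force toward either side. It reasoned that the transition state should therefore sit midway. In a chair, the forecaster argued, the two partial bonds should be essentially equal in length.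

B: What did it make of the hydroxymethyl group on C7?

A: C7 is the middle carbon of one three-carbon unit. The forecaster thought that a substituent there would pull the two partial bonds in slightly. It also expected an alkyl-type group at that place to take a little off the barrier of the unsubstituted chain. The forecaster judged that the oxygen would not be conjugated with the reacting atoms. The forecaster concluded that the barrier should be that of an ordinary chair rearrangement without activation.

B: Then to the optimised saddle point. What shape does it have?

A: The reacting atoms form a ring of six atoms, a chair, and the path has a single stage.

B: How long is the new contact there?

A: The geometry has a C2-C8 distance of 2.03 Å at the transition state, against a C2-C8 distance of 1.54 Å at the product end of the path. On that distance, the blind forecast of 1.95 Å for C2-C8 at the transition state was 0.08 Å too short, which counts as a hit.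

B: And its partner across the ring?

A: That one starts from a C9-C4 distance of 1.54 Å at the reactant end of the path, and the saddle point shows a C9-C4 distance of 2.04 Å at the transition state. The forecast of 1.95 Å for C9-C4 was 0.09 Å too short, which counts as a hit.

B: Lengths are one gauge. How far have the bonds come electronically?

A: A convention before that: the bond orders are of Wiberg's kind, in the IAO basis and the charges are IAO charges, at B3LYP-D3(BJ)/def2-SVP. By this gauge the calculation finds a C2-C8 bond order of 0.50 at the transition state and a C9-C4 bond order of 0.51.

B: And the four bonds along the two three-carbon units?

A: One unit carries a C2-C3 bond order of 1.43 and a C3-C9 bond order of 1.42. The unit that bears the hydroxymethyl group carries a C4-C7 bond order of 1.40 and a C7-C8 bond order of 1.39.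

B: As a share of the whole change?

A: On average the two forming and breaking bonds stand at 50% of their change in bond order, with a synchronicity of 0.98 at the transition state.

B: Where does that place the saddle point along the path?

A: The blind forecast that the transition state would be central holds: this is a central transition state.

B: Do the terminal carbons change in charge on the way?

A: C2 goes from a charge of -0.30 e on C2 at the reactant end of the path to a charge of -0.25 e on C2 at the transition state. C8 goes from a charge of -0.32 e on C8 at the reactant end of the path to a charge of -0.26 e on C8 at the transition state.

B: Now the energies. On what footing?

A: For everything that comes now, the level is ωB97M-V/def2-TZVP//B3LYP-D3(BJ)/def2-SVP in the gas phase and the energies are given in free energy (harmonic, 1 atm), unless something else is named; a barrier is counted from the reactant at its lowest located minimum. The two sides are linked by a reaction energy in free energy (harmonic, 1 atm) between the separate, relaxed molecules of the two sides at ωB97M-V/def2-TZVP//B3LYP-D3(BJ)/def2-SVP in the gas phase that comes to 0.0 kcal/mol.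

B: How high is the climb to the chair?

A: The computed profile has a 37.9 kcal/mol barrier in free energy (harmonic, 1 atm) above the reactant at its lowest located minimum at ωB97M-V/def2-TZVP//B3LYP-D3(BJ)/def2-SVP in the gas phase.

B: And set against the blind figure?

A: Here the blind forecast of 34.5 kcal/mol for the barrier in free energy (harmonic, 1 atm) above the reactant at its lowest located minimum at ωB97M-V/def2-TZVP//B3LYP-D3(BJ)/def2-SVP in the gas phase was 3.4 kcal/mol too low.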